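`CN(C)C(=O)[CH:3]=[N+:9]=[N-:2].c1coc([C:7]#[CH:1])n1`

I start with the ring of five atoms: C3, N9, N2, C1 and C7. Here is the reaction as drawn: `CN(C)C(=O)[CH:3]=[N+:9]=[N-:2].c1coc([C:7]#[CH:1])n1>>CN(C)C(=O)[C@@H:3]1[N:9]=[N:2][CH:1]=[C:7]1c1ncco1`. The step drawn here, read from left to right, is a 1,3-dipolar cycloaddition of a diazo compound to an alkyne.

I take the left side atom by atom. C3, N9 and N2 belong to the diazo compound. C3 carries one hydrogen and the dimethylamide group. N9 bears the formal plus charge, and N2 bears the formal minus charge. C7 and C1 belong to the alkyne. C7 carries the oxazole ring through the ring carbon between oxygen and nitrogen. C1 is the terminal carbon, with its hydrogen.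

Now the right side. I count two new bonds. C3-C7 forms, and N2-C1 forms, so a ring closes. In the drawing C3-N9 drops to a single bond. C7-C1 is a triple bond on the left and a double bond on the right. On the right N9 and N2 stand joined by a double bond, and the formal charges are gone. C3 has four single bonds there: to N9, to C7, to its hydrogen and to the carbonyl carbon. The dimethylamide group stays on C3, outside the new ring. The oxazole ring stays on C7, also outside it. C1 keeps its hydrogen.

That settles the drawing. I commit to walking the path from the reactant end. The path runs in one stage. For the numbers, energies are given in electronic energy at B3LYP-D3(BJ)/def2-SVP in the gas phase, unless something else is named, and a barrier is counted from the complex of the two partners. The bond orders are of Wiberg's kind, in the IAO basis and the charges are IAO charges.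

My eye goes to C3-C7 and N2-C1. 3% into the stretch of the path in which the bonds change, the electronic energy at B3LYP-D3(BJ)/def2-SVP in the gas phase stands at 10.7 kcal/mol above the complex of the two partners; C3-C7 is 2.63 Å long (bond order 0.06), N2-C1 is 2.55 Å long (0.06).

Where does the transition state lie? The transition state lies at 35% of the stretch of the path in which the bonds change.

How high is it? The calculation gives a barrier in electronic energy above the complex of the two partners at B3LYP-D3(BJ)/def2-SVP in the gas phase that comes to 18.6 kcal/mol. Beside it stands a barrier in electronic energy above the complex of the two partners at ωB97M-V/def2-TZVP//B3LYP-D3(BJ)/def2-SVP in the gas phase that comes to 21.2 kcal/mol.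

How far have the bond changes come there? Judged by how far the bond changes have come at the transition state, 28% on average (under 40% early, over 60% late), the transition state is early; the per cent of the stretch says where it lies on the way, which is another measure.

I note the shape at this saddle point: s-cis. The carbonyl oxygen of the non-reacting group on C3 stands on the same side of its bond to C3 as the double bond C3-N9.

I read C3-C7 and N2-C1 once again at the transition state. 35% into the stretch of the path in which the bonds change, the electronic energy at B3LYP-D3(BJ)/def2-SVP in the gas phase stands at 18.6 kcal/mol above the complex of the two partners; C3-C7 is 2.25 Å long (bond order 0.30), N2-C1 is 2.23 Å long (0.29).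

At 35% of that stretch the path is not yet at its end: the energy there lies 63.3 kcal/mol above the minimum at the product end of the path. The path has a reaction energy in electronic energy between the minima at the two ends of the path at B3LYP-D3(BJ)/def2-SVP in the gas phase that comes to -44.7 kcal/mol.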